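Student: How close can one come to the barrier and the transition state of this hydroxyl shift by looking at the drawn structures alone?

Let us begin with what the forecaster could see. It had the reactant `C=C1O[C:9]1([OH:3])[CH:1]=[CH2:8]` and the product `C=C1O/[C:9]1=[CH:1]/[CH2:8][OH:3]`, the bonds that change, and the kind of calculation that was asked about. It had no energy, no length and no charge from that calculation.

Read the structures yourself. In the reactant, C9 is a ring carbon that carries the hydroxyl oxygen O3, the ring oxygen and the vinyl group made of C1 and C8. In the product, O3 sits on C8. On the way, C9-O3 breaks and C8-O3 forms. C8-C1 drops to a single bond. C9-C1 rises to a double bond. The four reacting atoms C9, C1, C8 and O3 form a ring of four atoms at the transition state.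

Now the reasoning from the structures. The forecaster reasoned that a shift of this kind across three carbons is electronically unfavourable and would demand a large activation energy. It thought that two features of the reactant would soften this. The forecaster argued that stretching the bond from C9 to O3 would build positive charge on C9, and that the lone pair of the ring oxygen could stabilise it. It reasoned that the three carbons would spread out the remaining positive charge, while the departing hydroxyl would carry the negative end. The forecaster pictured something like an ion pair, with a hydroxide bridging the two end carbons of an allyl cation. It expected this polarisation to bring the barrier down, but it thought that the bridging geometry and the unsupported charge separation would keep the barrier from being small. The forecaster expected both partial bonds to be long, with the oxygen roughly equidistant from the two carbons. It guessed that the breaking bond would be the slightly shorter one, since C9 should hold more of the positive charge. The forecaster judged the two ends of the reaction to be roughly balanced, so the transition state should lie about midway.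

Then comes the calculation, and geometry is the place to start. The bond to the terminal carbon goes from the saddle point, with C8-O3 at 2.01 Å at the transition state, to C8-O3 at 1.41 Å at the product end of the path. On that distance, the blind forecast of 2.15 Å for C8-O3 at the transition state was 0.14 Å too long, which counts as a hit. The bond that is given up begins with C9-O3 at 1.36 Å at the reactant end of the path, and the optimised saddle point has C9-O3 at 2.01 Å at the transition state. The forecast of 2.05 Å for C9-O3 was 0.04 Å too long, which counts as a hit.

How far have the bonds come at that point? A convention is needed here: bond orders are Wiberg bond orders in the IAO basis and charges are IAO charges, at B3LYP-D3(BJ)/def2-SVP. In these terms, C8-O3 stands at 46% of its change in bond order at the transition state, and C9-O3 stands at 64% of its change in bond order. Over the pair, the two forming and breaking bonds have made 55% of their change in bond order on average. As to where the saddle point lies along the path, the blind forecast that the transition state would be central holds: the transition state is central.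

That leaves the height of the climb, and another convention: unless something else is named, an energy here is an electronic energy at ωB97M-V/def2-TZVP on geometries from B3LYP-D3(BJ)/def2-SVP in the gas phase, and a barrier is counted from the minimum at the reactant end of the path. The computed path has an 83.3 kcal/mol barrier in electronic energy above the minimum at the reactant end of the path at ωB97M-V/def2-TZVP//B3LYP-D3(BJ)/def2-SVP in the gas phase. For this energy, the blind forecast of 42.0 kcal/mol for the barrier in electronic energy above the minimum at the reactant end of the path at ωB97M-V/def2-TZVP//B3LYP-D3(BJ)/def2-SVP in the gas phase was 41.3 kcal/mol too low.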